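Two bonds have to be made in `C=CC[N+:6](=[CH2:3])[O-:7].C1C[CH:9]=[CH:1]O1>>C=CC[N:6]1[CH2:3][C@H:9]2CCO[C@H:1]2[O:7]1`: C3-C9 and O7-C1. On the other side of the ledger, C3-N6 drops to a single bond and C9-C1 drops to a single bond. As drawn, from left to right, this step is a 1,3-dipolar cycloaddition of a nitrone to an alkene.

Let us read the left-hand side slowly. In the nitrone `C=CC[N+:6](=[CH2:3])[O-:7]`, N6 bears the positive formal charge and O7 the negative one, C3 is a methylene end joined to N6, and N6 also carries an allyl group whose own double bond stands unchanged on the right. The alkene `[CH:9]1=[CH:1]OCC1` is a ring of five atoms with one oxygen in it. C1 is the alkene carbon joined to that ring oxygen, and C9 is the alkene carbon joined to a ring methylene.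

Now we look at the right-hand side. The oxygen O7 is joined to C1, which now holds two oxygens, and the methylene C3 is joined to C9. N6 and O7 carry no formal charge there. C3 keeps its two hydrogens, and C9 and C1 keep one each, so no hydrogen moves in this step. The ring oxygen of the alkene stays where it is, joined to C1 and to its methylene. C3, N6, O7, C1 and C9 make up one new ring, and that ring shares C9-C1 with the old one. Both C9 and C1 are drawn as stereocentres on the right.

With the structures on the board, we can turn to the path. The setting, unless another is named: electronic energy, B3LYP-D3(BJ)/def2-SVP, the gas phase, with a barrier measured from the complex of the two partners. By bond order is meant the Wiberg bond order in the IAO basis. We put our finger on C3 and C9, and on O7 and C1. The point at 1% of the stretch of the path in which the bonds change has an electronic energy at B3LYP-D3(BJ)/def2-SVP in the gas phase of 7.2 kcal/mol above the complex of the two partners, with 2.81 Å for C3-C9 (bond order 0.05), 2.60 Å for O7-C1 (0.05).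

Where does the transition state lie? The transition state comes at 42% of the stretch of the path in which the bonds change. How high is it? The calculation gives a 14.4 kcal/mol barrier at B3LYP-D3(BJ)/def2-SVP in the gas phase, in electronic energy, above the complex of the two partners, alongside a 16.5 kcal/mol barrier at ωB97M-V/def2-TZVP//B3LYP-D3(BJ)/def2-SVP in the gas phase, in electronic energy, above the complex of the two partners. How far have the two forming bonds come at that saddle point? At the transition state the two forming bonds stand, on average, at 32% of their change in bond order; under 40% counts as early and over 60% as late, so it is early; the per cent of the stretch measures something else, the place on the way. The path runs in one stage.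

Back at the board, the atoms to read again are C3, C9, O7 and C1. The point at 50% of the stretch of the path in which the bonds change has an electronic energy at B3LYP-D3(BJ)/def2-SVP in the gas phase of 13.5 kcal/mol above the complex of the two partners, with 2.10 Å for C3-C9 (bond order 0.49), 2.16 Å for O7-C1 (0.35). The path goes on beyond the point at 50% of that stretch: the energy there is still 42.4 kcal/mol above the minimum at the product end of the path. The step as a whole comes to a -28.9 kcal/mol reaction energy at B3LYP-D3(BJ)/def2-SVP in the gas phase, in electronic energy, between the minima at the two ends of the path.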